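Question: what happens, bond by bond, in the step `O=C(C(F)(F)F)[C:3]1=[CH:10][CH2:8][CH2:12][CH:7]=[CH:2]1.N#C/[CH:9]=[CH:1]\C#N>>O=C(C(F)(F)F)[c:3]1[cH:10][cH:8][cH:12][cH:7][cH:2]1.N#C[CH2:9][CH2:1]C#N`, and how high is its barrier?

Partner A is `O=C([C:3]1=[CH:10][CH2:8][CH2:12][CH:7]=[CH:2]1)C(F)(F)F`, which bears C2, C3, H12, C7, C8, C10, H8 and C12, and partner B is `N#C/[CH:9]=[CH:1]\C#N`, which bears C1 and C9. Unless something else is named, an energy here is an electronic energy at ωB97M-V/def2-TZVP on geometries from B3LYP-D3(BJ)/def2-SVP in the gas phase, and a barrier is counted from the complex of the two partners. The answer opens with the frontier orbitals. Partner A has the HOMO of partner A at -6.6 eV at B3LYP-D3(BJ)/def2-SVP and the LUMO of partner A at -2.4 eV at B3LYP-D3(BJ)/def2-SVP. Partner B has the HOMO of partner B at -8.5 eV at B3LYP-D3(BJ)/def2-SVP and the LUMO of partner B at -3.2 eV at B3LYP-D3(BJ)/def2-SVP. Which pairing of a filled orbital with an empty one lies closer? The gap from the HOMO of partner A to the LUMO of partner B at B3LYP-D3(BJ)/def2-SVP, 3.4 eV, is smaller than the gap from the HOMO of partner B to the LUMO of partner A at B3LYP-D3(BJ)/def2-SVP, 6.1 eV.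

As drawn, from left to right, this step is a transfer of two hydrogens from a dihydroarene to an alkene, drawn as one step.

Now the structures. Partner A is a six-membered ring whose drawn double bonds are C3-C10 and C7-C2. C3 bears a carbonyl group, and that carbonyl group carries a trifluoromethyl group. C8 and C12 are the saturated ring carbons, joined to each other; C8 holds H8 and C12 holds H12. In partner B, C9 and C1 share the double bond, and each bears a cyano group. Two bonds form, H8-C9 and H12-C1, and two break, H8-C8 and C12-H12. The ring ends as a benzene ring, and C9-C1 drops to a single bond. Do the two hydrogens travel as one event or apart? How far has each bond come at the transition state? Which partner takes up electrons on the way?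

The breaking bonds start from an H8-C8 distance of 1.11 Å at the reactant end of the path and a C12-H12 distance of 1.10 Å. The optimised saddle point has lengths of 1.46 Å for H8-C9 and 1.51 Å for H12-C1 and 1.32 Å for H8-C8 and 1.28 Å for C12-H12 at the transition state. The charges are IAO charges and the bond orders are of Wiberg's kind, in the IAO basis, at B3LYP-D3(BJ)/def2-SVP. On the side of the forming bonds, H8-C9 has covered 41% of the way to its product bond order at the transition state, and H12-C1 has covered 37% of the way to its product bond order. On the side of the breaking bonds, H8-C8 has covered 44% of the way to its product bond order, and C12-H12 has covered 40% of the way to its product bond order. H8-C9 and H12-C1 are about equally far along at the transition state, and H8-C8 and C12-H12 are about equally far along at the transition state. Along the path H8-C9 and H12-C1 change together, and along the path H8-C8 and C12-H12 change together. The path has a single stage. Where between the two ends does the saddle point lie? On average the four forming and breaking bonds stand at 41% of their change in bond order at the transition state, and the transition state is central. The alkene carbons of partner B give the answer on electrons: C9 carries -0.12 e on C9 at the reactant end of the path and -0.22 e on C9 at the transition state. Its neighbour carries -0.14 e on C1 at the reactant end of the path and -0.21 e on C1 at the transition state.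

How high is the climb? The calculation arrives at a barrier in electronic energy above the complex of the two partners at ωB97M-V/def2-TZVP//B3LYP-D3(BJ)/def2-SVP in the gas phase that comes to 36.2 kcal/mol. What does it cost to bend each partner into shape? The electronic distortion energy of partner B at B3LYP-D3(BJ)/def2-SVP in the gas phase, 12.3 kcal/mol, is smaller than that of partner A, 33.4 kcal/mol. Against this cost stands an electronic interaction energy of -25.3 kcal/mol between the two distorted partners at the transition state at B3LYP-D3(BJ)/def2-SVP in the gas phase. Where does the step end? It ends with a -39.8 kcal/mol reaction energy in electronic energy between the minima at the two ends of the path at ωB97M-V/def2-TZVP//B3LYP-D3(BJ)/def2-SVP in the gas phase.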